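I start with what the forecaster could see. It had the two drawn molecules, the list of bonds that change, the level and the medium. It had no energy, no length and no bond order from the calculation. I put myself in the same place and read the structures.

To fix names, partner A is `CO[C:7]1=[CH:3][CH:1]=[CH:2]C1`, which bears C1, C2, C3 and C7, and partner B is `[CH2:8]=[C:9](Cl)C=O`, which bears C8 and C9. The whole step is `CO[C:7]1=[CH:3][CH:1]=[CH:2]C1.O=C[C:9](Cl)=[CH2:8]>>CO[C@@:7]12C[C@@H:2]([CH:1]=[CH:3]1)[CH2:8][C@@:9]2(Cl)C=O`. Partner A is a five-membered ring with two double bonds next to each other. C7 bears the methoxy group. C2 sits at the other end of that four-carbon run and bears a hydrogen. Partner B is short. C9 bears the chlorine and the aldehyde group. C8 is a plain methylene end. Two bonds form: C7-C9 and C2-C8. C3-C1 rises to a double bond. C7-C3 drops to a single bond, C1-C2 drops to a single bond, and C9-C8 drops to a single bond. At the saddle point the reacting atoms form a ring of six atoms, and the path in question is the endo one, with the aldehyde carbonyl group s-cis to the reacting C9-C8 double bond.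

Now the reasoning from structure alone. The forecaster reasoned that the methoxy oxygen on C7 pushes electron density chiefly to C2. It thought the aldehyde makes C8 the carbon of partner B most ready to take electrons. One new bond should therefore be tight at the saddle point, and the other should still be stretched. The forecaster argued that C7 and C9 both carry substituents and would meet reluctantly. As to the energy, the forecaster judged that a donating partner A and a doubly activated partner B should give a low barrier. It reasoned that long forming bonds would go with a ring that has scarcely changed its shape. The saddle point should then lie near the reactant side.

I commit to that and move to the geometry. I take the bond between the two unsubstituted ends. The optimised saddle point has C2-C8 at 2.02 Å at the transition state. On this distance, the forecast of 2.10 Å for C2-C8 came out 0.08 Å too long, which counts as a hit. Next is the bond between the two substituted carbons. There the same structure shows C7-C9 at 2.88 Å. The forecast of 2.70 Å for C7-C9 came out 0.18 Å too short.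

Lengths are one measure. How far has each bond come electronically? A convention is needed here: by bond order is meant the Wiberg bond order in the IAO basis, by charge the IAO charge, at B3LYP-D3(BJ)/def2-SVP. By that measure, C2-C8 stands at 49% of its change in bond order at the transition state. For the other bond, C7-C9 stands at 10% of its change in bond order. I also want one figure for the pair, and on average the two forming bonds stand at 29% of their change in bond order. Regarding the place of the saddle point on the path, the blind forecast that the transition state would be early holds: this is an early transition state.

What remains is the height. I fix the convention once: unless something else is named, an energy here is an electronic energy at ωB97M-V/def2-TZVP on geometries from B3LYP-D3(BJ)/def2-SVP in the gas phase, and a barrier is counted from the separated molecules. The geometry level on its own yields a barrier in electronic energy above the separated molecules at B3LYP-D3(BJ)/def2-SVP in the gas phase that comes to -0.3 kcal/mol. How does that number split between the partners? Bending comes at a price, namely 10.5 kcal/mol of electronic energy to distort partner A into its transition-state shape at B3LYP-D3(BJ)/def2-SVP in the gas phase. The other molecule needs 10.3 kcal/mol of electronic energy to distort partner B into its transition-state shape at B3LYP-D3(BJ)/def2-SVP in the gas phase. Against these stands an electronic interaction energy of -21.0 kcal/mol between the two distorted partners at the transition state at B3LYP-D3(BJ)/def2-SVP in the gas phase. Then I turn to the refined energy. On the same geometries the calculation finds a barrier in electronic energy above the separated molecules at ωB97M-V/def2-TZVP//B3LYP-D3(BJ)/def2-SVP in the gas phase that comes to 7.2 kcal/mol. For the height, the blind forecast of 10.0 kcal/mol for the barrier in electronic energy above the separated molecules at ωB97M-V/def2-TZVP//B3LYP-D3(BJ)/def2-SVP in the gas phase came out 2.8 kcal/mol too high.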